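The question is which bonds change in `c1cncc(-c2ccc([C:10]3=[CH:9][C:3](=[O:7])[C:6](=[O:2])[O:5]3)cc2)c1>>c1cncc(-c2ccc([C:10]([CH:9]=[C:3]=[O:7])=[O:5])cc2)c1.[C-:6]#[O+:2]`, and how high the barrier of this step is.

O5-C6 and C6-C3 have to break, and no bond has to form between atoms that are unbonded in the reactant. Every other change is a change of bond order between atoms that are already joined.

The reactant `[O:7]=[C:3]1[CH:9]=[C:10](c2ccc(-c3cccnc3)cc2)[O:5][C:6]1=[O:2]` carries a five-membered ring with one oxygen in it. Going round that ring from the oxygen, O5 is bonded to C6 and C10. C6 carries the carbonyl oxygen O2 and is bonded to C3. C3 carries the carbonyl oxygen O7 and is bonded to C9. C9 bears one hydrogen and stands in a double bond to C10. C10 carries a six-membered ring of carbon atoms, and that ring bears, at the position para to C10, a second six-membered ring with one nitrogen in it, joined through the carbon two atoms along from that nitrogen.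

C6 is held in the ring by exactly the two bonds that break, O5-C6 and C6-C3, and both break in the same step. C6 departs with O2 as carbon monoxide, `[C-:6]#[O+:2]`, and C6-O2 rises to a triple bond.

What stays behind is an open chain, `[O:7]=[C:3]=[CH:9][C:10](=[O:5])c1ccc(-c2cccnc2)cc1`. O5 keeps C10 as its one partner, and O5-C10 rises to a double bond. C9-C10 drops to a single bond. C3 has lost its bond to C6, and C3-C9 rises to a double bond. O7 stays on C3, so C3 ends up with double bonds on both of its sides, the arrangement of a ketene. C10 keeps its six-membered carbon ring, and neither that ring nor the nitrogen-bearing ring has a bond on the list of changes. The ring opens, and one molecule becomes two.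

What this step costs in energy is for the calculation to supply.

No structure was relaxed in a solvent: each number there rests on single points at the gas-phase geometries and is set against the gas phase; energies are electronic, at B3LYP-D3(BJ)/def2-SVP, the barrier counted from the minimum at the reactant end of the path; 0.5 kcal/mol or less counts as about the same.

For this step the calculation finds a barrier of 28.5 kcal/mol in the gas phase.

Acetonitrile raises the barrier by 3.6 kcal/mol in the conductor-like model and raises it by 4.8 kcal/mol in SMD.

Toluene raises the barrier by 1.9 kcal/mol in the conductor-like model and raises it by 3.0 kcal/mol in SMD.

In the conductor-like model the barrier comes out 1.7 kcal/mol higher in acetonitrile than in toluene.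

By charge is meant the IAO charge.

The labelled atoms are the ring atoms O5, C6, C3, C9 and C10 with the carbonyl oxygens O2 and O7 as drawn; at them O5-C6 and C6-C3 break, O5-C10 and C3-C9 rise to double bonds, C6-O2 rises to a triple bond, C9-C10 drops to a single bond, and O7-C3 is drawn as a double bond on both sides of the reaction.

Signs aside, the labelled atoms bear about as much charge at the transition state as at the reactant end of the path.

In every 100 steps computed alike whose labelled atoms bear about as much charge, signs aside, at the transition state, acetonitrile in the conductor-like model lowers the barrier in 46, raises it in 18 and leaves it about the same in 36: this step belongs to the 18 with the higher barrier; in SMD acetonitrile raises this step's barrier.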